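Notes to self on the loss of water from `N[N:8]([CH2:6][OH:3])C(=O)O`. Start with what sits where. C6 is a methylene carbon carrying the hydroxyl oxygen O3, the hydrogen H6, one further hydrogen, and the nitrogen N8. N8 in turn carries a terminal amino group and the carboxyl carbon of a carbamic acid group. With labels the step is `N[N:8](C(=O)O)[CH2:6][OH:3]>>[H]/[C-:6]=[N+:8](\N)C(=O)O.[OH2:3]`.

Both bonds to be given up sit on the same carbon. C6-O3 breaks, C6-H6 breaks, and O3-H6 forms, so the water molecule leaves with a hydrogen taken from the very carbon it was attached to. The reacting atoms C6, O3 and H6 make a ring of three atoms at the transition state. The product is drawn with a negative formal charge on C6 and a positive one on N8, joined by a double bond.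

What would one guess from the drawing alone? The forecaster reasoned that the lone pair on N8 could push toward C6 as the hydroxyl group leaves, and that this should ease the carbon-oxygen cleavage. It thought nothing would help the carbon-hydrogen bond in the same way. The forecaster argued that H6 would move over only once O3 had picked up negative charge by pulling away from C6. So it expected the carbon-oxygen bond to go ahead of the carbon-hydrogen bond, in a path of two stages through one saddle point. The forecaster judged the charged product to be very unstable, and it expected a late transition state for that reason. For the barrier it expected a very large value for a tight ring without a base, trimmed somewhat by the help from nitrogen.

Now along the path. Two conventions to fix beforehand: by bond order is meant the Wiberg bond order in the IAO basis, and what follows is electronic energy at B3LYP-D3(BJ)/def2-SVP in the gas phase wherever nothing else is named, with each barrier counted from the minimum at the reactant end of the path.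

Near the reactant end, look at where O3 stands relative to C6 and whether H6 has any contact with oxygen: at 3% of the stretch of the path in which the bonds change the electronic energy at B3LYP-D3(BJ)/def2-SVP in the gas phase is 32.7 kcal/mol above the minimum at the reactant end of the path, with O3-H6 at 2.15 Å (bond order 0.00), C6-H6 at 1.08 Å (0.94), C6-O3 at 1.83 Å (0.81).

Next thing to look at is the triangle close to the top of the profile, where all three distances matter at once: at 51% of that stretch the energy is 70.6 kcal/mol, with O3-H6 at 1.31 Å (bond order 0.29), C6-H6 at 1.21 Å (0.62), C6-O3 at 2.08 Å (0.55).

Where is the saddle point itself? The calculation gives this location: the transition state comes at 53% of the stretch of the path in which the bonds change. On the two bonds to H6, C6-H6 and O3-H6 are about equally far along at the transition state. On the position, the blind forecast that the transition state would be late does not hold: judged by how far the bond changes have come, the transition state is central.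

How do the three bonds spread over the stretch? For the oxygen leaving carbon, C6-O3 is half changed at 52% of the stretch of the path in which the bonds change. For the hydrogen, C6-H6 is half changed at 55% of that stretch, and O3-H6 is half changed at 55% of that stretch. On the sequence: the blind forecast that C6-O3 would change before C6-H6 along the path stays open: the calculation does not settle it. On the shape of the path: the forecast that the path would run in two stages does not hold: along the path the bonds change in one stage.

Finally the height. The calculation gives a 70.8 kcal/mol barrier in electronic energy above the minimum at the reactant end of the path at B3LYP-D3(BJ)/def2-SVP in the gas phase. A single point on the same geometry gives a 73.7 kcal/mol barrier in electronic energy above the minimum at the reactant end of the path at ωB97M-V/def2-TZVP//B3LYP-D3(BJ)/def2-SVP in the gas phase. Against the first of these, the blind forecast of 68.0 kcal/mol for the barrier in electronic energy above the minimum at the reactant end of the path at B3LYP-D3(BJ)/def2-SVP in the gas phase came out 2.8 kcal/mol too low.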